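Notes to self on `O=[C:4]=[NH:2].C=[CH:3][C:6]#[C:8]N>>C=[C:3]=[C:6]=[C:8](N)[C:4](=O)[NH2:2]`. Reading the structures as drawn: in `O=[C:4]=[NH:2]`, C4 sits between an oxygen and N2, doubly bonded to each, and N2 carries one hydrogen. In `C=[CH:3][C:6]#[C:8]N`, C8 is the alkyne carbon that bears the amino group, C6 is its triple-bond partner, and C3 is the vinyl carbon next to C6, holding H3 and doubly bonded to a terminal methylene end.

The product `C=[C:3]=[C:6]=[C:8](N)[C:4](=O)[NH2:2]` tells me what has to happen. C4-C8 forms, which puts the new amide carbon on the carbon that already bears the amino group. N2-H3 forms and C3-H3 breaks, so H3 moves from carbon to nitrogen. C4-N2 drops to a single bond, C6-C3 rises to a double bond, and the triple bond C8-C6 ends up drawn as a double bond, leaving a chain of three cumulated double bonds. At the saddle point the reacting atoms H3, N2, C4, C8, C6 and C3 form a ring of six atoms.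

Before any energy, the convention: what follows is electronic energy at B3LYP-D3(BJ)/def2-SVP in the gas phase wherever nothing else is named, with each barrier counted from the separated molecules.

How high is the barrier at the level that found the geometries? The calculation gives a barrier in electronic energy above the separated molecules at B3LYP-D3(BJ)/def2-SVP in the gas phase that comes to 29.4 kcal/mol.

What does the same functional and basis set give with the dispersion term taken away? The calculation gives a barrier in electronic energy above the separated molecules at B3LYP/def2-SVP//B3LYP-D3(BJ)/def2-SVP in the gas phase that comes to 34.4 kcal/mol. Stated as a shift, at B3LYP-D3(BJ)/def2-SVP, in electronic energy, the D3(BJ) dispersion term lowers the barrier, counted from the separated molecules, by 5.0 kcal/mol.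

Next question: where does the number land at the remaining level? The single point gives a barrier in electronic energy above the separated molecules at M06-2X/def2-TZVP//B3LYP-D3(BJ)/def2-SVP in the gas phase that comes to 39.8 kcal/mol. Against the geometry's own level, in electronic energy in the gas phase, the change from B3LYP-D3(BJ)/def2-SVP to M06-2X/def2-TZVP//B3LYP-D3(BJ)/def2-SVP raises the barrier, counted from the separated molecules, by 10.4 kcal/mol.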